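In `C[C@:8]12[C@@H](C(F)(F)F)[C@H]([N+](=O)[O-])[C@H:3]([CH:5]=[N:4]1)[N:6]=[N:2]2>>C[C:8]1=[N:4][CH:5]=[CH:3][C@@H]([N+](=O)[O-])[C@@H]1C(F)(F)F.[N:6]#[N:2]` the bonds that have to be broken are C8-N2 and N6-C3. As drawn, from left to right, this step is a retro-Diels-Alder loss of dinitrogen from the bicyclic adduct of an azine and an alkene. On the bench chemist's drawing, nothing new joins two atoms that were apart; the other changes are changes of bond order between atoms already bonded to each other.

Start with the left side, `C[C@:8]12[C@@H](C(F)(F)F)[C@H]([N+](=O)[O-])[C@H:3]([CH:5]=[N:4]1)[N:6]=[N:2]2`. C8 and C3 are the two bridgeheads of a cage, and three bridges of two atoms each run between them. The first bridge is N2 and N6, joined by a double bond, with N2 on C8 and N6 on C3. The second bridge is N4 and C5, also joined by a double bond, with N4 on C8 and C5 on C3. The third bridge is a pair of saturated carbons that carry no labels, each with one hydrogen. Any two bridges make up a six-membered ring.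

What sits at the reacting atoms? C8 bears a methyl group and has no hydrogen. Its neighbour in the saturated bridge bears a trifluoromethyl group. C3 bears one hydrogen, and its neighbour in the saturated bridge bears a nitro group, drawn with a positive nitrogen and a negative oxygen.

Now the account of the step. C8-N2 breaks and N6-C3 breaks, and the whole nitrogen bridge leaves the cage as `[N:6]#[N:2]`, with a triple bond between N2 and N6. Left behind are C8 and C3, each short of one bond. C8-N4 rises to a double bond. C3-C5 rises to a double bond. C5-N4 drops to a single bond.

The organic product is `C[C:8]1=[N:4][CH:5]=[CH:3][C@@H]([N+](=O)[O-])[C@@H]1C(F)(F)F`. Its six-membered ring holds C8, N4, C5, C3 and the two saturated carbons, with one nitrogen in the ring. The two double bonds stand on either side of the single bond between N4 and C5. Each saturated carbon keeps its hydrogen and its group, and the bond between those two carbons is drawn single on both sides. C8 still carries its methyl group, and C3 and C5 each carry one hydrogen.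

Counted from the minimum at the reactant end of the path, the energies are electronic, at B3LYP-D3(BJ)/def2-SVP in the gas phase; how far a bond has come is measured by the share made of its change in Wiberg bond order from end to end of the path. This step's barrier is 5.5 kcal/mol and its reaction energy -37.3 kcal/mol. The saddle point has C8-N2 at 1.78 Å (bond order 0.60) and N6-C3 at 1.83 Å (bond order 0.58). On the mean the two breaking bonds have come 35% of their way at the saddle point; the 376 steps of its class computed alike show a median of 39%, eight of ten between 36% and 42%: this step lies at the lower edge of that span, within a point of its end. Of these steps the half with a reaction energy of -35.3 kcal/mol or under has its saddle points at a median of 38%, the other half at 39%: within a point of each other: in this class the two halves do not part; this step is of the more downhill half. Taken class by class, 167 classes computed alike: the classes' saddle points lie at a median of 26% in the third with the most downhill median reaction energies (-107.9 kcal/mol to -35.0 kcal/mol), 39% in the middle third, 51% in the third at the uphill end (-7.8 kcal/mol to +38.4 kcal/mol); this step's class, at -35.3 kcal/mol, belongs to the first third; for related steps textbooks know this direction, the more downhill the earlier the saddle point, as the Hammond postulate. A next step of this step's class has 3 points to allow for around the class's median: eight of ten or more of its steps keep within that.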